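`C[NH:2][C@@H:3](C)C#N`

Two bonds change in this step: C3-H3 breaks and N2-H3 forms. The reactant `C[NH:2][C@@H:3](C)C#N` carries H3 on C3, the carbon that also holds a methyl group, the cyano group and the nitrogen N2. N2 is bonded to C3, to a methyl group and to one hydrogen of its own. H3 therefore passes between two atoms that are themselves directly joined. In the product `C[NH2+:2][C-:3](C)C#N` the nitrogen N2 holds two hydrogens and is drawn with a positive formal charge, while C3 keeps three neighbours and is drawn with a negative formal charge. The molecule as a whole stays neutral, and the stereocentre drawn at C3 in the reactant is absent from the drawn product. The whole change reads `C[NH:2][C@@H:3](C)C#N>>C[NH2+:2][C-:3](C)C#N`.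

The saddle point and the minima on both sides of it were optimised at B3LYP-D3(BJ)/def2-SVP in the gas phase; every other level enters as a single point on those geometries. Two questions are open. How high is the barrier for moving H3 from C3 to its neighbour N2? And what does it cost in energy to reach the charge-separated product? A convention comes before any number: unless something else is named, an energy here is an electronic energy at B3LYP-D3(BJ)/def2-SVP in the gas phase, and a barrier is counted from the minimum at the reactant end of the path.

For the geometry's own level, the climb to the saddle point comes out as a barrier of 69.4 kcal/mol in electronic energy above the minimum at the reactant end of the path at B3LYP-D3(BJ)/def2-SVP in the gas phase. The product minimum lies at a reaction energy in electronic energy between the minima at the two ends of the path at B3LYP-D3(BJ)/def2-SVP in the gas phase that comes to 44.3 kcal/mol.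

How far does each number depend on the level that is named beside it? The nearest relative by name is the same level with the dispersion term left out. Here the calculation finds a barrier of 69.5 kcal/mol in electronic energy above the minimum at the reactant end of the path at B3LYP/def2-SVP//B3LYP-D3(BJ)/def2-SVP in the gas phase. As for the difference, set against B3LYP-D3(BJ)/def2-SVP, B3LYP/def2-SVP//B3LYP-D3(BJ)/def2-SVP moves the barrier, counted from the minimum at the reactant end of the path, by 0.1 kcal/mol, which counts as about the same, both in electronic energy in the gas phase. The two ends of the path are separated by a reaction energy in electronic energy between the minima at the two ends of the path at B3LYP/def2-SVP//B3LYP-D3(BJ)/def2-SVP in the gas phase that comes to 44.7 kcal/mol.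

The next name on the list changes both parts of the level. The single points yield a barrier of 71.4 kcal/mol in electronic energy above the minimum at the reactant end of the path at M06-2X/def2-TZVP//B3LYP-D3(BJ)/def2-SVP in the gas phase. In the comparison, set against B3LYP-D3(BJ)/def2-SVP, M06-2X/def2-TZVP//B3LYP-D3(BJ)/def2-SVP raises the barrier, counted from the minimum at the reactant end of the path, by 2.0 kcal/mol, both in electronic energy in the gas phase. For the product the result is a reaction energy in electronic energy between the minima at the two ends of the path at M06-2X/def2-TZVP//B3LYP-D3(BJ)/def2-SVP in the gas phase that comes to 45.1 kcal/mol.

The last level keeps that basis set under another name. The transfer of H3 now has a barrier of 71.6 kcal/mol in electronic energy above the minimum at the reactant end of the path at ωB97M-V/def2-TZVP//B3LYP-D3(BJ)/def2-SVP in the gas phase. The product end gives a reaction energy in electronic energy between the minima at the two ends of the path at ωB97M-V/def2-TZVP//B3LYP-D3(BJ)/def2-SVP in the gas phase that comes to 45.5 kcal/mol. For the barrier, set against B3LYP-D3(BJ)/def2-SVP, ωB97M-V/def2-TZVP//B3LYP-D3(BJ)/def2-SVP raises the barrier, counted from the minimum at the reactant end of the path, by 2.2 kcal/mol, both in electronic energy in the gas phase.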